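In `COC(=O)[N:2]=[N+:9]=[N-:7].COC[CH:8]=[C:5](C)C>>COC[C@H:8]1[N:2](C(=O)OC)[N:9]=[N:7][C:5]1(C)C` the three azide nitrogens N2, N9 and N7 meet the C8-C5 double bond of the alkene. N2 carries the ester group, C5 carries two methyl groups, and C8 carries one hydrogen and the group that varies. Two bonds form, N2-C8 and N7-C5, and a triazoline ring of five atoms closes. In the methoxymethyl member, C8 bears a methylene group that carries the methoxy oxygen. In the methoxycarbonyloxy member, `COC(=O)O[CH:8]=[C:5](C)C`, an oxygen stands directly on C8. The one change therefore sits on an atom that gains a bond, while the azide and the two methyl groups on C5 stay the same.

The forecaster reasoned that the ester group on N2 would make the azide an electrophile. The alkene would then give the electrons, and its donor ability should govern the barrier. An oxygen set directly on C8 should conjugate with the double bond and push density onto C5, and the carbonyl should drain only part of that donation. In the methoxymethyl member the forecaster expected no conjugation and only mild inductive withdrawal. The forecaster concluded that the methoxycarbonyloxy member would have the lower barrier, and it guessed a definite size for the gap.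

The setting, unless another is named: electronic energy, ωB97M-V/def2-TZVP//B3LYP-D3(BJ)/def2-SVP, the gas phase, with a barrier measured from the separated molecules. On the direction of the effect, the blind forecast that the methoxycarbonyloxy member would have the lower barrier does not hold: the barrier in electronic energy above the separated molecules at ωB97M-V/def2-TZVP//B3LYP-D3(BJ)/def2-SVP in the gas phase for the methoxycarbonyloxy member, 21.4 kcal/mol, is higher than that for the methoxymethyl member, 19.2 kcal/mol. The blind forecast of 3.0 kcal/mol for the gap by which the methoxycarbonyloxy member would lie below the other, both barriers taken in electronic energy above the separated molecules at ωB97M-V/def2-TZVP//B3LYP-D3(BJ)/def2-SVP in the gas phase, came out 5.2 kcal/mol too large. In the calculation, the barrier in electronic energy above the separated molecules at ωB97M-V/def2-TZVP//B3LYP-D3(BJ)/def2-SVP in the gas phase of the methoxycarbonyloxy member lies 2.2 kcal/mol above that of the methoxymethyl member.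

For the transition states, bond orders are Wiberg bond orders in the IAO basis and charges are IAO charges, at B3LYP-D3(BJ)/def2-SVP. The varied group stands on C8. At that atom, the charge on C8 at the transition state of the methoxymethyl member, -0.09 e, is more negative than that at the transition state of the methoxycarbonyloxy member, 0.09 e. At N2, the other end of the N2-C8 bond, the charge on N2 at the transition state of the methoxymethyl member, -0.22 e, is more positive than that at the transition state of the methoxycarbonyloxy member, -0.25 e. At C5, the carbon that bonds to N7, the charge on C5 at the transition state of the methoxymethyl member, 0.04 e, is more positive than that at the transition state of the methoxycarbonyloxy member, 0.01 e. Across the two forming bonds, the two members are about the same in the mean share of their change in bond order that the two forming bonds have made and the charge on N7, all at the transition state. On how evenly the bonds change, the synchronicity at the transition state of the methoxymethyl member, 0.92, is larger than that at the transition state of the methoxycarbonyloxy member, 0.85. As for the position on the path, the transition state is early in both members. At the end of the step, the reaction energy in electronic energy between the separate, relaxed molecules of the two sides at ωB97M-V/def2-TZVP//B3LYP-D3(BJ)/def2-SVP in the gas phase for the methoxymethyl member, -35.3 kcal/mol, and that for the methoxycarbonyloxy member, -35.5 kcal/mol, are about the same. Beside the energies above stands the geometry's own functional: the barrier in electronic energy above the separated molecules at B3LYP-D3(BJ)/def2-SVP in the gas phase for the methoxymethyl member, 10.9 kcal/mol, is lower than that for the methoxycarbonyloxy member, 13.5 kcal/mol.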